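We write the step on the board and look at it as the forecaster did, with only the structures to go on: `C(c1ccc(cc1)OC)(c1cc(n[c:6]([Cl:1])c1)SC)=O.C[S-:4]>>O(C)c1ccc(cc1)C(=O)c1cc(n[c:6](c1)[S:4]C)SC.[Cl-:1]`. The forecaster reasoned that the ring nitrogen next to C6 should be the main activator, since the incoming negative charge could flow onto it. As drawn, the step is an attack by an anion on a halogen-bearing aromatic carbon. The ring has six atoms, one of them nitrogen. A ketone joins this ring to a second ring that carries a methoxy group. In the drawing C6 carries Cl1 and is bonded to the ring nitrogen, and the methanethiolate brings S4. C6-S4 forms and C6-Cl1 breaks.

The forecaster thought that the aryl ketone would help mainly through induction. It expected the methylthio group to have a small effect on the barrier. The forecaster expected no stable addition intermediate, with chloride a fairly good leaving group and one ring nitrogen as the strong activation. The forecaster pictured a single step in which both bonds change at one transition state. It expected C6-Cl1 to be stretched beyond its normal length there, and it expected C6-S4 to stand beyond its final length. The forecaster reasoned that the electron-poor ketone should bind the two partners well. It thought that part of that binding should be lost at the saddle point, and it thought that the ring should pay a further cost there. It guessed one figure for the barrier from these costs.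

Now we turn to the calculation. Both geometries and energies were taken from OrbMol v2, a neural network potential. The zero is the partners' complex, with gas-phase electronic energy. How high is the step? The calculation arrives at a barrier of 11.6 kcal/mol. The blind forecast of 16.0 kcal/mol for the barrier turned out 4.4 kcal/mol too high. The start is one located arrangement of the partners, in one conformer, which need not be the lowest.

Next we look at the two bonds at the saddle point. Charges and Wiberg bond orders were taken from GFN2-xTB. Take the bond to sulfur, where we read C6-S4 with a bond order of 0.44 in the transition state. On the board we write a C6-S4 distance of 1.76 Å at the product end and then a C6-S4 distance of 2.28 Å at the saddle. The guess of 2.18 Å for C6-S4 proved 0.10 Å too short. Now the bond to chlorine, where we read C6-Cl1 with a bond order of 0.88. On the other side of the board go a C6-Cl1 distance of 1.75 Å at the start of the path and a C6-Cl1 distance of 1.80 Å in the transition state. The guess of 2.07 Å for C6-Cl1 proved 0.27 Å too long. The potential was built to copy ωB97M-V with def2-TZVPD. To agree with DFT on like steps, the energy of the saddle point was lowered by three tenths of a kcal/mol.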